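`CC(=O)[N-:7][N+:5](C)=[CH2:9].c1coc([C:2]#[CH:3])c1`

Good morning, everyone; take the two partners as drawn and read them atom by atom. One partner holds a chain of N7, N5 and C9. N7 carries the formal negative charge, and an acetyl group sits on it. N5, its neighbour, carries the formal positive charge and a methyl group, and it is double-bonded to C9, a methylene end. C9 carries two hydrogens and nothing else besides N5. The other partner is a terminal alkyne: C3 bears one hydrogen, and C2 bears a furan ring, attached through a ring carbon next to the ring oxygen.

Here is the step you are going to follow: `CC(=O)[N-:7][N+:5](C)=[CH2:9].c1coc([C:2]#[CH:3])c1>>CC(=O)[N:7]1[N:5](C)[CH2:9][C:2](c2ccco2)=[CH:3]1`. The step drawn here, read from left to right, is a 1,3-dipolar cycloaddition of an azomethine imine to an alkyne.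

Now read the bonds off the drawing. On the right you find a new five-membered ring; count it for yourself, two nitrogens and three carbons. C9-C2 forms and N7-C3 forms, so two new bonds close that ring. Going round it, you meet N7, N5, C9, C2 and C3, and C3 joins up with N7 again. C9-N5 drops to a single bond. C2-C3 drops to a double bond. The acetyl group stays on N7, the methyl group stays on N5, and the furan ring stays on C2. The formal charges on N7 and N5 are absent from the drawn product.

Keep your pencil on those atoms, because the path comes next. Here the level is B3LYP-D3(BJ)/def2-SVP in the gas phase, energies are told in electronic energy and a barrier is measured from the complex of the two partners, save where something else is named. By bond order is meant the Wiberg bond order in the IAO basis, by charge the IAO charge. Along the path the bonds change in one stage.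

Take the pair C9 and C2 and the pair N7 and C3: the point at 1% of the stretch of the path in which the bonds change has an electronic energy at B3LYP-D3(BJ)/def2-SVP in the gas phase of 4.4 kcal/mol above the complex of the two partners, with 2.87 Å for C9-C2 (bond order 0.05), 2.57 Å for N7-C3 (0.07).

How high is the barrier? The climb comes out as an 8.5 kcal/mol barrier above the complex of the two partners, in electronic energy at B3LYP-D3(BJ)/def2-SVP in the gas phase. Beside it stands a 12.2 kcal/mol barrier above the complex of the two partners, in electronic energy at ωB97M-V/def2-TZVP//B3LYP-D3(BJ)/def2-SVP in the gas phase.

Where does the transition state lie? The transition state is reached at 39% of the stretch of the path in which the bonds change.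

How far have the forming bonds come there? Early or late is judged here by the bond orders: on average the two forming bonds have come 24% of their way at the transition state (early under 40%, late over 60%), which makes it early; the place on the way, in per cent of the stretch, is a second measure.

Look again at C9-C2 and N7-C3: the point at 39% of the stretch of the path in which the bonds change has an electronic energy at B3LYP-D3(BJ)/def2-SVP in the gas phase of 8.5 kcal/mol above the complex of the two partners, with 2.38 Å for C9-C2 (bond order 0.23), 2.22 Å for N7-C3 (0.27). From the point at 39% of that stretch the energy has 70.0 kcal/mol yet to fall to the minimum at the product end of the path. The step has a reaction energy of -61.5 kcal/mol between the minima at the two ends of the path, in electronic energy at B3LYP-D3(BJ)/def2-SVP in the gas phase.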